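Put yourself where the forecaster stood. It could see the structures, the bonds that change, the level, the medium and the question, and it could see no number from the calculation. The reaction as drawn is `C[n:1]1[n:5][n:2][c:7](-c2ccccc2-c2ccoc2)[n:9]1>>C[N-:1][N+:9]#[C:7]c1ccccc1-c1ccoc1.[N:5]#[N:2]`.

The step drawn here, read from left to right, is a loss of dinitrogen from a 2,5-disubstituted tetrazole to a nitrile imine.

What can you read off that drawing? The ring has five atoms: N1, N5, N2, C7 and N9. N1 carries the methyl group. C7 carries a benzene ring, and the neighbouring position of that benzene ring carries a furan ring. Two bonds break, C7-N2 and N1-N5. So N5 and N2 leave as dinitrogen, and N5-N2 is drawn as a triple bond in that product. The other product keeps the chain N1, N9, C7, with C7-N9 drawn as a triple bond, a positive charge on N9 and a negative charge on N1.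

What should that cost? The forecaster reasoned that an aromatic ring had to be destroyed. It reasoned that the dipole left behind was a high-energy, electron-poor species ("electron-poor" is probably mistaken, as such a nitrile imine is if anything electron-rich). Both should count against the step. The forecaster judged that the aryl group on C7 would give some conjugation with the developing carbon centre, and it judged the ortho furyl group too remote to matter. The methyl group on N1 was thought to steady the anionic nitrogen slightly. A figure for the barrier would come out of that balance.

And the two breaking bonds at the top of the climb? The forecaster reasoned that carbon-nitrogen bonds in such rings would weaken first. It pictured the departing nitrogen fragment pivoting away from the carbon. C7-N2 should therefore be the more stretched of the two at the transition state, and N1-N5 should be stretched less.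

What about the look of the transition state as a whole? The forecaster argued that the ring's aromatic character had to be largely lost by then. It expected both bonds to be broken past their midpoint, so the transition state should lie on the late side of the path.

You have the reasoning, so turn now to the height of the climb. The level is ωB97M-V/def2-TZVP//B3LYP-D3(BJ)/def2-SVP in the gas phase and the energies are given in electronic energy with zero-point energy, unless something else is named; a barrier is counted from the minimum at the reactant end of the path. The barrier in electronic energy with zero-point energy above the minimum at the reactant end of the path in the gas phase, always with the saddle point and the minima on both sides as optimised at B3LYP-D3(BJ)/def2-SVP, comes to 37.6 kcal/mol at B3LYP-D3(BJ)/def2-SVP, 36.4 kcal/mol at B3LYP-D3(BJ)/6-31G(d), 46.5 kcal/mol at PBE0-D3(BJ)/def2-SVP, 49.3 kcal/mol at ωB97X-D/def2-SVP and 46.0 kcal/mol at ωB97M-V/def2-TZVP. The blind forecast of 40.0 kcal/mol for the barrier in electronic energy with zero-point energy above the minimum at the reactant end of the path at ωB97M-V/def2-TZVP//B3LYP-D3(BJ)/def2-SVP in the gas phase came out 6.0 kcal/mol too low.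

What of the two ends of the path? The step comes with a reaction energy in electronic energy with zero-point energy between the minima at the two ends of the path at ωB97M-V/def2-TZVP//B3LYP-D3(BJ)/def2-SVP in the gas phase that comes to 18.7 kcal/mol.

And if you surround the molecule with a continuum? Going from the gas phase to the SMD (solvation model based on density) continuum model of toluene at B3LYP-D3(BJ)/def2-SVP, in electronic energy, raises the barrier, counted from the reactant at its lowest located minimum, by 2.3 kcal/mol. Going from the gas phase to the SMD (solvation model based on density) continuum model of acetonitrile at B3LYP-D3(BJ)/def2-SVP, in electronic energy, raises the barrier, counted from the reactant at its lowest located minimum, by 4.4 kcal/mol.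

Now go to the geometry, and take the carbon-nitrogen bond of the ring that breaks. The optimised structures have C7-N2 measuring 1.36 Å at the reactant end of the path and C7-N2 measuring 1.80 Å at the transition state. The forecast of 2.10 Å for C7-N2 came out 0.30 Å too long.

Then the nitrogen-nitrogen bond that breaks. The same two structures have N1-N5 measuring 1.33 Å at the reactant end of the path and N1-N5 measuring 2.12 Å at the transition state. The forecast of 1.95 Å for N1-N5 came out 0.17 Å too short. The guess that C7-N2 would be the more stretched of the two bonds did not hold.

Where does the charge go? The bond orders are of Wiberg's kind, in the IAO basis and the charges are IAO charges, at B3LYP-D3(BJ)/def2-SVP. For the nitrogen that keeps the methyl group, the calculation has N1 with a charge of 0.15 e at the reactant end of the path and N1 with a charge of -0.17 e at the transition state. In the leaving pair there is N2 with a charge of -0.22 e at the reactant end of the path and N2 with a charge of -0.07 e at the transition state.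

How far have the bonds gone by the saddle point? The bond order of C7-N2 at the transition state, 0.54, is larger than that of N1-N5, 0.35. In the bonds drawn triple on the product side, you find a C7-N9 bond order of 1.83 at the transition state and an N5-N2 bond order of 2.49. C7-N2 has covered 60% of the way to its product bond order, and N1-N5 has covered 73% of the way to its product bond order. The two breaking bonds have made 67% of their change in bond order on average. The computed structure comes with a synchronicity of 0.90 at the transition state. Along the path the bonds change in one stage.

That leaves the position of the saddle point on the path. The blind forecast that the transition state would be late holds: the saddle point is late.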